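`C#[C:1][C:8](C)(C[CH:3]=[O:2])[NH2:6]`

Notes to self on this step, starting with the bookkeeping. Two bonds form: C3-C1 forms and O2-H6 forms. Two bonds break: C8-C1 breaks and N6-H6 breaks. Alongside, C8-N6 rises to a double bond and C3-O2 drops to a single bond.

The reactant is `C#[C:1][C:8](C)(C[CH:3]=[O:2])[NH2:6]`. C8 carries four things: the alkyne carbon C1, a methyl group, the amine nitrogen N6, and the methylene group that links it to the aldehyde carbon C3. The product is `[H]/[N:6]=[C:8](\C)C[CH:3]([OH:2])[C:1]#C`. There the ethynyl group sits on C3, O2 carries the former H6 as a hydroxyl group, and C8 has become the imine carbon. So the ethynyl group moves from C8 to C3, and H6 moves from N6 to O2, all in the same step. The methylene group between C8 and C3 stays as it is and is no reacting atom.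

At the saddle point the reacting atoms form a ring of six: C1, C8, N6, H6, O2, C3.

The saddle point and the minima on both sides were optimised at B3LYP-D3(BJ)/def2-SVP in the gas phase. Every other level is a single point on those geometries. Questions I want answered for later use: how high is the climb at the geometry's own level? How much does the number move when the dispersion term is left out? How much does it move at each of the two other levels?

Convention before any energy: what follows is electronic energy at B3LYP-D3(BJ)/def2-SVP in the gas phase wherever nothing else is named, with each barrier counted from the minimum at the reactant end of the path.

Shifts come ahead of the barriers themselves. Leaving out the dispersion term is the nearest change of level: going from B3LYP-D3(BJ)/def2-SVP to B3LYP/def2-SVP//B3LYP-D3(BJ)/def2-SVP, in electronic energy in the gas phase, moves the barrier, counted from the minimum at the reactant end of the path, by 0.8 kcal/mol, which counts as about the same. Next level in line: going from B3LYP-D3(BJ)/def2-SVP to M06-2X/def2-TZVP//B3LYP-D3(BJ)/def2-SVP, in electronic energy in the gas phase, raises the barrier, counted from the minimum at the reactant end of the path, by 5.0 kcal/mol. For the remaining level, going from B3LYP-D3(BJ)/def2-SVP to ωB97M-V/def2-TZVP//B3LYP-D3(BJ)/def2-SVP, in electronic energy in the gas phase, raises the barrier, counted from the minimum at the reactant end of the path, by 3.6 kcal/mol.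

Now the barriers, same order of levels. According to the calculation, the barrier in electronic energy above the minimum at the reactant end of the path in the gas phase, always with the saddle point and the minima on both sides as optimised at B3LYP-D3(BJ)/def2-SVP, comes to 49.4 kcal/mol at B3LYP-D3(BJ)/def2-SVP, 50.2 kcal/mol at B3LYP/def2-SVP, 54.4 kcal/mol at M06-2X/def2-TZVP and 52.9 kcal/mol at ωB97M-V/def2-TZVP.

Reaction energies get their own paragraph. How do the two ends of the path compare in energy? At the geometry's own level the calculation gives a reaction energy in electronic energy between the minima at the two ends of the path at B3LYP-D3(BJ)/def2-SVP in the gas phase that comes to 1.2 kcal/mol. With the dispersion term left out it gives a reaction energy in electronic energy between the minima at the two ends of the path at B3LYP/def2-SVP//B3LYP-D3(BJ)/def2-SVP in the gas phase that comes to 0.6 kcal/mol. The next single points give a reaction energy in electronic energy between the minima at the two ends of the path at M06-2X/def2-TZVP//B3LYP-D3(BJ)/def2-SVP in the gas phase that comes to 1.1 kcal/mol. The remaining single points give a reaction energy in electronic energy between the minima at the two ends of the path at ωB97M-V/def2-TZVP//B3LYP-D3(BJ)/def2-SVP in the gas phase that comes to 1.9 kcal/mol.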